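What happens to the atoms in this step, and how high is its barrier?

Look at the groups on the reacting atoms in this drawing: `FC(F)c1cc[c:8]([O:1]/[CH:6]=[N:2]/c2ccccc2)cc1>>FC(F)c1cc[c:8]([N:2](c2ccccc2)[CH:6]=[O:1])cc1`. The step drawn here, read from left to right, is a Chapman rearrangement.

The reactant is an aryl formimidate. Its oxygen, O1, stands between two carbons: C8, which belongs to a benzene ring, and C6, the carbon of the formimidate unit. That benzene ring carries a difluoromethyl group on the carbon opposite C8, and the two ring carbons flanking C8 each bear a hydrogen. C6 bears one hydrogen and is joined to N2 by a double bond. N2 also bears a phenyl ring with no substituent, and the two ring carbons flanking its point of attachment each bear a hydrogen as well. In the reactant, then, N2 has two neighbours, while O1 has two carbon neighbours.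

Now read across the arrow. Four labelled atoms take part, and four bonds change among them. C8-N2 forms. C8-O1 breaks. O1-C6 rises to a double bond, and C6-N2 drops to a single bond. The difluoromethyl group and both benzene rings appear on the right just as they do on the left. What is new in the product, a formamide, is a nitrogen with three carbon neighbours, namely C8, C6 and a carbon of the phenyl ring, and a carbonyl group at C6, which keeps its hydrogen.

Barriers from the reactant at its lowest located minimum, in electronic energy, in the gas phase, on geometries optimised at B3LYP-D3(BJ)/def2-SVP. The barrier of this step: 45.2 kcal/mol at B3LYP/def2-SVP; 43.7 kcal/mol at B3LYP-D3(BJ)/def2-SVP; the move, -1.5 kcal/mol. Of its class 102 steps are computed alike: for them that move has a median of -0.3 kcal/mol, and eight of ten lie between -1.2 kcal/mol and +0.2 kcal/mol: this step lies under the lower end of that span. A small median move, -0.3 kcal/mol: on a next step of this class computed alike allow for 0.9 kcal/mol around the barrier at B3LYP/def2-SVP with the median added: so near the sum came to the barrier at B3LYP-D3(BJ)/def2-SVP in eight of ten or more of these steps. This step's own sum, 44.9 kcal/mol, misses its barrier at B3LYP-D3(BJ)/def2-SVP by 1.2 kcal/mol: more than the allowance.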